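`FC(F)[C:2](=[CH2:9])[N-:1][N+:7]#[C:8]c1ccccc1>>FC(F)[C:2]1=[N:1][N:7]=[C:8](c2ccccc2)[CH2:9]1`

`Fc1ccc([C:2](=[CH2:9])[N-:1][N+:7]#[C:8]c2ccccc2)cc1>>Fc1ccc([C:2]2=[N:1][N:7]=[C:8](c3ccccc3)[CH2:9]2)cc1`

The two reactions drawn here belong to one class: read from left to right, each is a 1,5-electrocyclisation of an N-vinyl nitrile imine.

The single change between the two drawings sits on C2: the difluoromethyl member carries a difluoromethyl group there, and the 4-fluorophenyl member carries a 4-fluorophenyl ring. Everything else in the two starting molecules is the same. Each is an open chain that begins at a methylene end, C9, double-bonded to C2. C2 is bonded to N1, which has a negative charge as drawn. N1 is bonded to N7, which has a positive charge, and N7 is triple-bonded to C8, which bears a plain phenyl ring.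

In both reactions the two ends of that chain meet: C8-C9 forms, and it is the one new bond drawn. No bond is drawn as breaking. The other changes are changes of bond order along the chain: C2-C9 drops to a single bond, N1-C2 rises to a double bond, and C8-N7, drawn triple in the starting molecule, is drawn double in the product.

The changed group stays on C2 throughout. C2 picks up no new neighbour, though two of its bonds change order, and it stands directly next to C9, one end of the new bond.

Each product is a neutral five-membered ring of two nitrogens and three carbons. C9 remains a methylene in that ring, lying between C2 and C8, and each of these two carbons has a double bond to a ring nitrogen.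

Gaps of 1.0 kcal/mol or less are left uncalled; the barriers are given in electronic energy, all of them at B3LYP-D3(BJ)/def2-SVP; the two barriers have the same kind of zero: the reactant at its lowest located minimum; the geometries come from the gas phase for both media.

In the gas phase the barrier is 18.2 kcal/mol for the difluoromethyl member and 15.8 kcal/mol for the 4-fluorophenyl member, a gap of 2.4 kcal/mol with the 4-fluorophenyl member as the lower.

In a conductor-like polarizable continuum model of toluene, the difluoromethyl member has a barrier of 17.9 kcal/mol and the 4-fluorophenyl member one of 15.8 kcal/mol: the two lie 2.1 kcal/mol apart, and the 4-fluorophenyl member has the lower barrier.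

The difluoromethyl member's barrier moves by -0.3 kcal/mol from the gas phase to the conductor-like model of toluene, the 4-fluorophenyl member's by 0.0 kcal/mol; the gap, the 4-fluorophenyl member's barrier less the difluoromethyl member's, goes from -2.4 kcal/mol to -2.1 kcal/mol: a move of 0.3 kcal/mol.

With 86 pairs of 59 reactions of this class counted, barriers move by 0.3 kcal/mol in the median, gaps by 0.2 kcal/mol, each taken without its sign; in eight of ten pairs the gap moves by 0.4 kcal/mol at most; the order that is called in the gas phase, in 41 pairs, stands in the conductor-like model of toluene in 32, is turned round in none and is too close to call in 9; the count takes in this pair too.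

For a further pair of this class, the gap in the gas phase stands for the gap in the conductor-like model of toluene, give or take 0.4 kcal/mol in eight cases of ten; a barrier by itself moves by 0.3 kcal/mol in the median, more than a gap (0.2 kcal/mol) but less than twice as far; the 0.4 kcal/mol comes from the spread of the gaps' moves and says nothing of the error of the continuum model.

For this pair the gap's move is 0.3 kcal/mol: within the 0.4 kcal/mol that covers eight cases of ten; the pair's order holds: the 4-fluorophenyl member has the lower barrier in the gas phase and in the conductor-like model of toluene.

How often such an estimate holds was counted on some computed cases of the class; for further cases it may hold less often.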